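Student: What happens when my heteroarene substrate meets the allyl bromide, and how high is the step?

Tutor: Start with the drawing, `[n:3]1c2c(cc(OC)c1)ncc(c2)C(=O)N[C@H]1CC[C@@H](CC1)C(C)(O)C.C=C[CH2:7][Br:4]>>CC([C@H]1CC[C@H](NC(=O)c2cnc3cc(c[n+:3](c3c2)[CH2:7]C=C)OC)CC1)(O)C.[Br-:4]`. The substrate has two fused six-membered rings, each holding one ring nitrogen. N3 carries no substituent: it is bonded to a ring-fusion carbon and to a ring carbon bearing hydrogen, and the next carbon around that ring holds the methoxy group. The amide group stands on the other ring, and its nitrogen links to a cyclohexane ring that carries a tertiary alcohol carbon. In the allyl bromide, C7 is a methylene carbon joined to Br4 on one side and to the carbon-carbon double bond on the other.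

What happens here is a halide displacement at carbon by the ring nitrogen of a pyridine-type heteroarene.

Two bonds change between the pictures: N3-C7 forms and C7-Br4 breaks. In the product, N3 holds the allyl group and a formal positive charge, and Br4 stands alone as bromide with a formal negative charge. The methoxy group and the double bond appear on both sides of the drawing as they were.

So, how long are these two bonds at the saddle point? The allyl bromide comes with C7-Br4 of length 1.97 Å in the path's first minimum. The saddle point shows N3-C7 of length 2.02 Å and C7-Br4 at 2.60 Å in the transition structure. Set beside these is N3-C7 measuring 1.50 Å at the path's product end.

Lengths alone leave a question open: how much bonding does each distance carry? Here, GFN2-xTB yielded charges and Wiberg bond orders. The computation yields an N3-C7 bond order of 0.32 at the saddle and a C7-Br4 bond order of 0.45.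

Which partner gives electrons? The substrate has given up charge at the transition state, and the allyl bromide has taken up charge at the transition state.

And how high is the climb to this saddle point? Now the energy: values are gas-phase electronic energy, counted from the two partners' complex, unless said otherwise. Behind both geometries and energies stands OrbMol v2 (a neural network potential). For this step the computation yields a barrier of 33.1 kcal/mol. The path was traced from a single starting conformer. The potential was trained to match ωB97M-V with def2-TZVPD.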